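`CCC[C:3]1=[C:7](C#N)[C:10](=[O:5])[C:2](=[O:6])[O:1]1>>CCC[C:3]([C:7](C#N)=[C:10]=[O:5])=[O:1].[C-:2]#[O+:6]`

`CC(=O)OC[C:3]1=[C:7](C#N)[C:10](=[O:5])[C:2](=[O:6])[O:1]1>>CC(=O)OC[C:3]([C:7](C#N)=[C:10]=[O:5])=[O:1].[C-:2]#[O+:6]`

The two reactions shown share their class: either one, taken from left to right as drawn, is a loss of carbon monoxide from a furan-2,3-dione to an alpha-oxoketene.

Same in both reactions: the left-hand side is one five-membered ring made of O1, C2, C10, C7 and C3, with a double bond between C3 and C7, carbonyl oxygens O5 on C10 and O6 on C2, and the cyano group on C7. The right-hand side is two separate molecules. One is the open-chain alpha-oxoketene, where C3 is a ketone carbon bound to O1 and C7, C10 and O5 make up the ketene unit. The other is carbon monoxide, made of C2 and O6. Two ring bonds are gone, O1-C2 and C2-C10, and no bond appears between atoms that were unconnected on the left. Of the bonds that remain, O1-C3 rises to a double bond, C10-C7 rises to a double bond, C7-C3 drops to a single bond, and C2-O6 is drawn as a triple bond on the right.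

The one changed group is the substituent on C3: a propyl chain in the propyl member, an acetoxymethyl group in the acetoxymethyl member. On both sides of each reaction it sits directly on C3, an atom whose bonds change. In the acetoxymethyl member its methylene carbon is the atom on C3, and the acetate oxygen and its carbonyl lie further off.

The same structures, those optimised at B3LYP-D3(BJ)/def2-SVP, are used at both levels; only the level changes; the reaction energies stay electronic and in the gas phase; lower means further towards the negative; at 1.0 kcal/mol or less apart, two reaction energies are too close to call; for both members the reaction energy is taken between the separate, relaxed molecules of the two sides, right-hand side less left-hand side.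

For the reaction energy at B3LYP-D3(BJ)/def2-SVP the calculation returns 23.2 kcal/mol for the propyl member and 22.0 kcal/mol for the acetoxymethyl member; the acetoxymethyl member's reaction energy is the lower of the two, by 1.2 kcal/mol.

At ωB97M-V/def2-TZVP the reaction energy of the propyl member is 15.4 kcal/mol and that of the acetoxymethyl member 15.9 kcal/mol; with a difference of 0.5 kcal/mol no lower member is named.

Subtracting the propyl member's reaction energy from the acetoxymethyl member's gives the energy of a formal exchange: the acetoxymethyl member's reaction forwards, the propyl member's backwards.

Putting ωB97M-V/def2-TZVP in place of B3LYP-D3(BJ)/def2-SVP shifts the propyl member's reaction energy by -7.8 kcal/mol and the acetoxymethyl member's by -6.1 kcal/mol; that takes the difference from -1.2 kcal/mol to +0.5 kcal/mol: a change of 1.7 kcal/mol.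

From 284 reactions of this class 391 pairs were formed and counted: a pair's difference changes by a median of 0.5 kcal/mol, against 8.0 kcal/mol for a reaction energy alone, both as sizes; in eight pairs out of ten the change is 1.8 kcal/mol or less; 231 pairs can be ranked at B3LYP-D3(BJ)/def2-SVP, and at ωB97M-V/def2-TZVP the ranking is unchanged in 204, reversed in none and lost, as too close, in 27; the pairs counted for the class include this pair.

If a further pair from the class is to be judged, no correction is applied: the difference at B3LYP-D3(BJ)/def2-SVP is taken over at ωB97M-V/def2-TZVP, and eight times out of ten that misses by 1.8 kcal/mol or less; the lower member stays the lower in 204 of 231 pairs that can be ranked; for a single reaction energy the median shift is 8.0 kcal/mol: at least twice a difference's 0.5 kcal/mol; whether either level is right in itself, these counts do not say.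

Carried over unchanged, this pair's difference would be off by 1.7 kcal/mol, within the 1.8 kcal/mol allowed; the ranking that can be given at B3LYP-D3(BJ)/def2-SVP, with the acetoxymethyl member lower, is too close to call at ωB97M-V/def2-TZVP.

How often such an estimate holds was counted on some computed cases of the class; for further cases it may hold less often.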